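I read the two drawings before anything else. The amino member is `[H]/N=[C:6](\N)[N:7](N)/[C:3](C)=[N:1]/[H]>>[H]/N=[C:6](\N)[NH:1]/[C:3](C)=[N:7]\N`. The methyl member is `[H]/N=[C:6](\C)[N:7](N)/[C:3](C)=[N:1]/[H]>>[H]/N=[C:6](\C)[NH:1]/[C:3](C)=[N:7]\N`. In both reactants N7 carries an amino group and sits between two amidine carbons, C6 and C3. C3 holds a methyl group and a double bond to N1, which bears a hydrogen. C6 holds its own imine nitrogen and one further group. That further group is the only thing that differs: an amino group in one reactant, a methyl group in the other. C6 is an atom that takes part in both bond events, so the change sits directly on a reacting atom.

Now the bonds. C6-N1 forms. N7-C6 breaks. In the product the amidine carbon C6 is attached to N1, N7 is doubly bonded to C3, and C3-N1 has dropped to a single bond. The reacting atoms C6, N7, C3 and N1 make a ring of four at the saddle point.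

What do I want to know? How high is the barrier in each member? How long are the two bonds to C6 at each saddle point? How far has each come? Where does each product lie in energy?

I need a convention for the energies: barriers are counted from the reactant as the data set optimised it on its own; unless something else is named they are given in electronic energy, in the gas phase, at B3LYP-D3/TZVP. The energies are the RGD1 data set's own, at B3LYP-D3/TZVP; the set assigned each saddle point to its reaction with a trained classifier and reports no path followed from any of them at a DFT level; bond orders and charges are ours, at B3LYP-D3(BJ)/def2-SVP on the data set's geometries.

I take the barrier as my opening number, and the calculation gives a clear statement: going from the methyl member to the amino member raises the barrier in electronic energy at B3LYP-D3/TZVP in the gas phase (above the reactant as the data set optimised it on its own) by 5.4 kcal/mol, from 40.6 kcal/mol to 46.0 kcal/mol.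

Next I look at the saddle points. The varied group stands on C6. The bond I ask about now is the new one, C6-N1. The calculation gives this comparison across the pair: C6-N1 at the transition state of the amino member, 1.71 Å, is longer than that bond at the transition state of the methyl member, 1.66 Å. Then the breaking bond, N7-C6, set against the forming one inside each member. For the amino member, N7-C6 at the transition state of the amino member, 1.78 Å, is longer than C6-N1, 1.71 Å. For the methyl member, N7-C6 at the transition state of the methyl member, 1.78 Å, is longer than C6-N1, 1.66 Å.

Lengths are one measure. I also want shares of change, and for that I fix the meaning: the bond orders are of Wiberg's kind, in the IAO basis, at B3LYP-D3(BJ)/def2-SVP on the data set's geometries. In the amino case, at the transition state of the amino member, C6-N1 and N7-C6 are about equally far along. In the methyl case, at the transition state of the methyl member, C6-N1 and N7-C6 are about equally far along. On the position of the saddle point, the calculation finds that the transition state is central in both members. On what the pair shares, the two members are about the same in the N7-C6 distance, the mean share of their change in bond order that the two forming and breaking bonds have made and the synchronicity, all at the transition state.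

One question is left, the energy of the product side. The calculation finds that the reaction energy in electronic energy at B3LYP-D3/TZVP in the gas phase (between the molecules of the two sides, each as the data set optimised it on its own) for the amino member, -7.2 kcal/mol, is higher than that for the methyl member, -8.8 kcal/mol.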